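Here is what the forecaster could see: the structures, the bonds that change, the level and the medium of the calculation. It could see no energy and no length. You start with the same view, so look at the step as drawn: `CC[C@]1(c2nc3c(C(N)=O)cccc3[nH]2)CCC[N@H+:2]1[C@:10](Oc1ccccc1)(OC(C)(C)C)[O-:9].[nH:11]1[c:5](cccc1)=[O:6]>>C(C)(C)(O[C@@:10]([N:2]1[C@@](CC)(c2[nH]c3c(c(C(N)=O)ccc3)n2)CCC1)([OH:9])Oc1ccccc1)C.[c:5]1([n:11]cccc1)[OH:6]`.

Read the left side with me. In the substrate, N2 carries H2 and a positive formal charge, and O9 on C10 carries a negative one. C10 also bears a phenoxy group and a tert-butoxy group. The pyridone holds H11 on N11, and O6 sits on C5. What is different on the right? O9 now bears the former H11, and O6 now bears the former H2.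

The drawing shows a proton relay via 2-pyridone which converts a zwitterionic tetrahedral adduct into the neutral form.

Which bonds are involved? O9-H11 and H2-O6 form, while N2-H2 and N11-H11 break.

So what would you forecast from that drawing alone? The forecaster reasoned that separated charges on nearby atoms would be highly unfavourable in the gas phase, so the barrier should be small. The forecaster reasoned that the two oxygen substituents on C10 would temper the oxide only somewhat. The forecaster thought that the oxide would remain a strong base and that the proton on the pyridone would be fairly acidic. Transfer of H11 to O9 should therefore be the further advanced of the two transfers, where the strongest base would meet the most available proton. The forecaster expected the developing anion of the pyridone to drive removal of H2 from N2. The forecaster pictured a transition state with H11 closer to O9 than to N11 and with N11-H11 clearly stretched. The forecaster expected the climb to be mainly the cost of stretching N11-H11 before charge neutralisation paid back.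

Now for the calculation.

A neural network potential named OrbMol v2 yielded both energies and geometries.

Throughout, counting starts at the minimum at the start of the path, with gas-phase electronic energy; in that minimum the molecules form one complex.

What is the energy balance of the step? The calculation returns a 0.9 kcal/mol reaction energy, between the minima at either end, where the products stay together as one complex.

And how high is the climb? The step needs a barrier of 6.6 kcal/mol. The blind forecast of 3.5 kcal/mol for the barrier was 3.1 kcal/mol too low. A single arrangement and conformer of the partners was followed, and a lower one may exist.

Now look inside the transition state, one proton at a time. The bond orders are of Wiberg's kind, by GFN2-xTB.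

Take H2, which sits on N2 in the reactant. The reactant has N2-H2 measuring 1.04 Å at the path's start. The transition state has an N2-H2 length of 1.17 Å at the transition state and N2-H2 with a bond order of 0.57.

What do you find on the receiving oxygen? The transition state shows H2-O6 at 1.35 Å at the saddle and H2-O6 with a bond order of 0.31. The product has H2-O6 at 1.00 Å at the product end of the path.

And the heavy atoms next to the two protons? The transition state has C10-O9 with a bond order of 1.08 at the saddle point and O6-C5 with a bond order of 1.31.

That leaves H11, which sits on N11 in the reactant. Its two bonds show N11-H11 with a bond order of 0.20 at the saddle and O9-H11 with a bond order of 0.66.

What about the length of the bond it leaves? The reactant has N11-H11 measuring 1.04 Å at the path's start, and the transition state has N11-H11 of length 1.53 Å at the transition state. The guess of 1.30 Å for N11-H11 was 0.23 Å too short.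

And on the oxygen side? The product has O9-H11 at 0.99 Å at the product end of the path, and the transition state has O9-H11 of length 1.05 Å at the saddle. The guess of 1.17 Å for O9-H11 was 0.12 Å too long. The potential approximates ωB97M-V/def2-TZVPD. The energy of the saddle point was lowered by three tenths of a kcal/mol, a correction fitted to DFT on steps of this kind. The electronic energies hold no zero-point energy, while a hydrogen moves in this step.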